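What could the forecaster see? It saw the structures, the bonds that change and the question. It saw no number from the calculation. I begin with the same drawing: `c1ccc2cc(Cn3cnc4c3nc(c[n:5]4)-c3c[nH]nc3)ccc2n1.c1cc(F)ccc1[CH2:8][Br:1]>>C(c1cc2c(cc1)nccc2)n1cnc2c1nc(-c1c[nH]nc1)c[n+:5]2[CH2:8]c1ccc(F)cc1.[Br-:1]`

I read it off. N5 is a ring nitrogen of the substrate. C8 is the methylene carbon of the fluorobenzyl bromide, and it bears Br1. A fluorine stands para to C8 on the benzene ring. Both reactants are neutral. Two bonds change. N5-C8 forms. C8-Br1 breaks. In the product N5 bears a formal positive charge, and bromide bears a formal negative one.

The change drawn is a substitution of halide by a pyridine-type nitrogen.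

Now the forecaster's reasoning. The forecaster reasoned that the separating charges would be paid for by attraction within the ion pair alone. The forecaster judged N5 to be a poor nucleophile on an electron-poor ring. The forecaster thought the fused imidazole ring and the pyrazole group would donate somewhat. The forecaster thought the benzylic carbon would lower the barrier relative to a simple alkyl bromide. The forecaster assumed the para fluorine would have little net effect. The forecaster pictured a benzylic transition state as loose. It reasoned that uncompensated charge separation would push that transition state late. It expected C8-Br1 to be stretched and N5-C8 to be fairly short. The forecaster guessed one value for the barrier and one for each changing bond.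

I turn to the calculation.

Structures and energies were computed with a neural network potential, OrbMol v2.

Barriers start from the partners' complex, as gas-phase electronic energy, unless said otherwise.

How high is the step? The calculation gives a barrier of 33.0 kcal/mol. The blind guess of 25.0 kcal/mol for the barrier ended up 8.0 kcal/mol too low. The path was traced from one starting conformer.

Next I look at the saddle point itself. Its geometry has N5-C8-Br1 at 168° at the saddle.

GFN2-xTB gave both the charges and the Wiberg bond orders.

I note an N5-C8 bond order of 0.49 in the transition structure beside a C8-Br1 bond order of 0.29.

Now C8-Br1. The two pictures give C8-Br1 of length 1.96 Å in the path's first minimum and C8-Br1 at 2.67 Å in the transition structure. The guess of 2.50 Å for C8-Br1 came out 0.17 Å too short.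

On to N5-C8. I find N5-C8 measuring 1.48 Å at the end of the path and N5-C8 at 1.88 Å in the transition state. The guess of 2.05 Å for N5-C8 proved 0.17 Å too long. The potential was trained to match ωB97M-V in def2-TZVPD.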